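`C[C:1]1=[CH:3][CH2:6][C@@H:9]1C`

A methyl group stands on C1 and another on C9, and these two ring carbons are bonded to each other: `C[C:1]1=[CH:3][CH2:6][C@@H:9]1C>>C/[C:1]([CH:3]=[CH2:6])=[CH:9]\C`. As drawn, from left to right, this step is an electrocyclic ring opening of a cyclobutene.

The reactant is a cyclobutene: four ring carbons and two methyl groups, six carbons in all. Going round the ring, the atoms run C1, C3, C6, C9 and back to C1. C1 is an alkene carbon that bears its methyl group and no hydrogen. Its partner in the ring double bond, C3, carries one hydrogen. C6 is the ring methylene, with two hydrogens, bonded to C3 and C9. C9 is a saturated carbon that holds one hydrogen and the second methyl group, and it is a stereocentre as drawn.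

C6-C9 breaks, and it lies across the ring from C3-C1. C6-C3 rises to a double bond. C1-C9 rises to a double bond. C3-C1 drops to a single bond. No new bond appears between atoms that were unbonded in the reactant, and no hydrogen changes carbon.

The product has no ring: it is an open-chain conjugated diene with the same six carbons. C6 is now a terminal methylene, C3 is a vinyl carbon with its one hydrogen, C1 bears its methyl group between the two double bonds, and C9 bears one hydrogen and its methyl group. The stereocentre is gone, and the C1-C9 double bond is drawn with the two methyl groups on the same side.

On geometries from B3LYP-D3(BJ)/def2-SVP throughout: electronic energies in the gas phase, with barriers from the reactant at its lowest located minimum. At B3LYP/def2-SVP this step's barrier is 35.2 kcal/mol, at B3LYP-D3(BJ)/def2-SVP 34.8 kcal/mol: a move by -0.4 kcal/mol. The 208 steps of its class computed alike show -0.7 kcal/mol in the median for that change, eight of ten between -1.0 kcal/mol and +0.1 kcal/mol: this step lies inside that span. What to allow for on a next step of this class computed alike: 0.8 kcal/mol around the barrier at B3LYP/def2-SVP with the class's median added, as in eight of ten or more of these steps. For this step the sum is 34.5 kcal/mol and the barrier at B3LYP-D3(BJ)/def2-SVP 34.8 kcal/mol: 0.3 kcal/mol apart, within the allowance; with nothing added the two barriers lie 0.4 kcal/mol apart; this step is itself among the 208 steps counted.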